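`O=C[C:9]([CH:4]=[CH2:8])=[CH2:7].C1CC[C:6](=[S:3])C1`

Let's begin with what stays the same in both reactions. The partner is the thione `S=C1CCCC1` each time, and each diene has the same four-carbon chain, C7, C9, C4, C8. We draw one of the two: `O=C[C:9]([CH:4]=[CH2:8])=[CH2:7].C1CC[C:6](=[S:3])C1>>O=C[C:9]1=[CH:4][CH2:8][C:6]2(CCCC2)[S:3][CH2:7]1`. Two bonds form, C8-C6 and C7-S3. Along the chain, C4-C9 rises to a double bond, while C8-C4 and C9-C7 each drop to a single bond, and C6-S3 drops to a single bond as well. The product `O=CC1=CCC2(CCCC2)SC1` carries a new ring of six atoms, one of them sulfur.

Now the one change. The group on C9 is formyl in the diene `[CH2:8]=[CH:4][C:9](=[CH2:7])C=O` and methyl in the diene `[CH2:8]=[CH:4][C:9](=[CH2:7])C`. C9 itself forms no new bond. It is joined to C7, the carbon that takes the sulfur, and it stands two bonds from C8. How high is the barrier in each member? Does the bond next to the group respond differently from the one at the other end? Where does each step end?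

Let's fix the energies: unless something else is named, barriers are counted from the separated molecules and given in electronic energy, in the gas phase, at ωB97M-V/def2-TZVP//B3LYP-D3(BJ)/def2-SVP. In the calculation, going from the formyl member to the methyl member raises the barrier in electronic energy above the separated molecules at ωB97M-V/def2-TZVP//B3LYP-D3(BJ)/def2-SVP in the gas phase by 4.2 kcal/mol, from 12.7 kcal/mol to 16.9 kcal/mol.

On to the transition states, one bond at a time. C7 stands next to the carbon that carries the group. The bond to ask about is C7-S3. In the optimised structures, C7-S3 at the transition state of the formyl member, 2.40 Å, is shorter than that bond at the transition state of the methyl member, 2.48 Å. At the other end of the diene, C8-C6 at the transition state of the methyl member, 2.31 Å, is shorter than that bond at the transition state of the formyl member, 2.35 Å.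

How far along is each member? For that we turn to bond orders: bond orders are Wiberg bond orders in the IAO basis, at B3LYP-D3(BJ)/def2-SVP. Counting the share of change made, the mean share of their change in bond order that the two forming bonds have made at the transition state of the formyl member, 37%, and that at the transition state of the methyl member, 35%, are about the same. On the position of the saddle point, the transition state is early in both members.

How evenly do the two new bonds change? Here the synchronicity at the transition state of the methyl member, 0.98, is larger than that at the transition state of the formyl member, 0.84. Bond by bond, C7-S3 and C8-C6 are about equally far along at the transition state of the methyl member.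

Where does the step end? The computed values say that the reaction energy in electronic energy between the separate, relaxed molecules of the two sides at ωB97M-V/def2-TZVP//B3LYP-D3(BJ)/def2-SVP in the gas phase for the formyl member, -43.0 kcal/mol, is lower than that for the methyl member, -39.1 kcal/mol. The method used for the geometries has barriers of its own: the barrier in electronic energy above the separated molecules at B3LYP-D3(BJ)/def2-SVP in the gas phase for the formyl member, 6.0 kcal/mol, is lower than that for the methyl member, 10.2 kcal/mol.

Does the barrier go along with the C7-S3 distance at the transition state?

In this pair the lower barrier in electronic energy above the separated molecules at ωB97M-V/def2-TZVP//B3LYP-D3(BJ)/def2-SVP in the gas phase goes with the shorter C7-S3 distance at the transition state.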